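`C[C:8]1=[C:9](c2c(F)c(F)c(F)c(F)c2F)[C@@H:1]2CC[C@H:2]1[C:5]2=[O:4]`

Take the bonds C1-C5 and C2-C5 in this reaction: `C[C:8]1=[C:9](c2c(F)c(F)c(F)c(F)c2F)[C@@H:1]2CC[C@H:2]1[C:5]2=[O:4]>>C[C:8]1=[CH:2]CC[CH:1]=[C:9]1c1c(F)c(F)c(F)c(F)c1F.[C-:5]#[O+:4]`. The step drawn here, read from left to right, is a cheletropic loss of carbon monoxide from a cyclic ketone to a diene.

What has to be made and what has to be broken? You break C1-C5 and C2-C5, both of them bonds at C5, and you make no bond between atoms that were unbonded. What is the reactant? Read its six-membered carbon ring in order: C1, C9, C8, C2, then two methylene carbons back to C1. C5 is the carbonyl carbon, O4 is its oxygen, and C5 spans that ring from C1 to C2. C1 and C2 each carry one hydrogen. C8 and C9 share the one carbon-carbon double bond of the reactant. What sits on those two atoms? C8 bears a methyl group, and C9 bears a phenyl ring with fluorine on all five of its free positions. What stands on the right of the arrow? The six-membered ring now has two double bonds: C1-C9 rises to a double bond, C8-C2 rises to a double bond, and C9-C8 drops to a single bond. In this diene, C8 and C9 are the inner carbons and C1 and C2 are the two ends. The other product is carbon monoxide, made of C5 and O4, drawn with a triple bond, a formal negative charge on C5 and a formal positive charge on O4.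

One level serves throughout, B3LYP-D3(BJ)/def2-SVP, and the energies are electronic; every structure stays as optimised in the gas phase; a solvent model changes the energy alone; as its zero a barrier has the reactant at its lowest located minimum. In the gas phase this step's barrier is 37.3 kcal/mol; in a conductor-like polarizable continuum model of toluene it is 38.3 kcal/mol, and the shift is +1.0 kcal/mol. Across the 453 steps counted in this class, the shifts centre on a median of +1.1 kcal/mol, with eight of ten inside +0.6 kcal/mol to +1.4 kcal/mol; this step belongs to those counted and lies within that span. For a further step that belongs to this class, its barrier in the gas phase plus 1.1 kcal/mol stands for the one in the conductor-like model of toluene; the margin that goes with the estimate is 0.5 kcal/mol (so far does the span reach from its median); what the margin covers is the shift's spread among the counted steps, not a model's error. Taking this step as the case, 37.3 kcal/mol plus 1.1 kcal/mol is 38.4 kcal/mol, and the calculation in the conductor-like model of toluene has 38.3 kcal/mol, so that 0.1 kcal/mol lies between the two, inside the margin; had nothing been added, 1.0 kcal/mol would lie between the two.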